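`Fc1c(F)c(F)[c:4]([C:1](=[O:7])[N-:9][Br:5])c(F)c1F`

The carbonyl carbon C1 holds three neighbours: the oxygen O7, the nitrogen N9, and the ring carbon C4 of a benzene ring that has fluorine on each of its other five carbons. N9 carries the bromine Br5 and the negative charge. The reaction as drawn is `Fc1c(F)c(F)[c:4]([C:1](=[O:7])[N-:9][Br:5])c(F)c1F>>Fc1c(F)c(F)[c:4]([N:9]=[C:1]=[O:7])c(F)c1F.[Br-:5]`. The step drawn here, read from left to right, is a Hofmann rearrangement of an N-haloamide anion to an isocyanate and a halide ion. Reading the two sides, C4-N9 forms, C4-C1 breaks and N9-Br5 breaks. C1-N9 rises to a double bond. The ring ends up on nitrogen, and the bromine ends up as bromide.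

When I plan a reaction I ask for one number for the climb to the saddle point, yet one saddle point can be quoted several ways. How high is this one? Which figure belongs to which kind of energy, and how far apart do the figures lie?

Energies are given in electronic energy at ωB97M-V/def2-TZVP//B3LYP-D3(BJ)/ma-def2-SVP (with p functions on hydrogen) in a conductor-like polarizable continuum model of water, unless something else is named, and a barrier is counted from the reactant at its lowest located minimum; the geometries were optimised in that medium too. On that footing the step faces a 22.4 kcal/mol barrier in electronic energy above the reactant at its lowest located minimum at ωB97M-V/def2-TZVP//B3LYP-D3(BJ)/ma-def2-SVP (with p functions on hydrogen) in a conductor-like polarizable continuum model of water.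

What happens to that figure once the vibrations come in? Zero-point energy is the next stop, and the step shows a 20.9 kcal/mol barrier in electronic energy with zero-point energy above the reactant at its lowest located minimum at ωB97M-V/def2-TZVP//B3LYP-D3(BJ)/ma-def2-SVP (with p functions on hydrogen) in a conductor-like polarizable continuum model of water. Put as a shift, going from electronic energy to electronic energy with zero-point energy at B3LYP-D3(BJ)/ma-def2-SVP (with p functions on hydrogen) in a conductor-like polarizable continuum model of water lowers the barrier, counted from the reactant at its lowest located minimum, by 1.5 kcal/mol. Enthalpy comes next, with a 21.0 kcal/mol barrier in enthalpy above the reactant at its lowest located minimum at ωB97M-V/def2-TZVP//B3LYP-D3(BJ)/ma-def2-SVP (with p functions on hydrogen) in a conductor-like polarizable continuum model of water.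

The activation quantity that ties a barrier to a rate is the gap between the saddle point and the reactant with the thermal and entropy terms counted in. The harmonic treatment gives a 21.1 kcal/mol barrier in free energy (harmonic, 1 atm) above the reactant at its lowest located minimum at ωB97M-V/def2-TZVP//B3LYP-D3(BJ)/ma-def2-SVP (with p functions on hydrogen) in a conductor-like polarizable continuum model of water. As a shift, going from electronic energy to free energy (harmonic, 1 atm) at B3LYP-D3(BJ)/ma-def2-SVP (with p functions on hydrogen) in a conductor-like polarizable continuum model of water lowers the barrier, counted from the reactant at its lowest located minimum, by 1.3 kcal/mol. A separate treatment of the low modes brings a 20.9 kcal/mol barrier in free energy (low modes after Grimme, 1 atm) above the reactant at its lowest located minimum at ωB97M-V/def2-TZVP//B3LYP-D3(BJ)/ma-def2-SVP (with p functions on hydrogen) in a conductor-like polarizable continuum model of water.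

The standard state is the last thing on my list. Changing it leaves a 21.1 kcal/mol barrier in free energy (harmonic, 1 M) above the reactant at its lowest located minimum at ωB97M-V/def2-TZVP//B3LYP-D3(BJ)/ma-def2-SVP (with p functions on hydrogen) in a conductor-like polarizable continuum model of water. Making that change with the low-mode treatment leaves a 20.9 kcal/mol barrier in free energy (low modes after Grimme, 1 M) above the reactant at its lowest located minimum at ωB97M-V/def2-TZVP//B3LYP-D3(BJ)/ma-def2-SVP (with p functions on hydrogen) in a conductor-like polarizable continuum model of water.

Where does the step lead? It ends with a reaction energy in electronic energy between the minima at the two ends of the path at ωB97M-V/def2-TZVP//B3LYP-D3(BJ)/ma-def2-SVP (with p functions on hydrogen) in a conductor-like polarizable continuum model of water that comes to -36.8 kcal/mol. The calculation also has a reaction energy in electronic energy between the minima at the two ends of the path at B3LYP-D3(BJ)/ma-def2-SVP (with p functions on hydrogen) in a conductor-like polarizable continuum model of water that comes to -39.6 kcal/mol.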